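`C[N:7]=[N+:5]=[N-:1].CC[C:4](C(=O)OC)=[CH2:9]>>CC[C@@:4]1(C(=O)OC)[N:1]=[N:5][N:7](C)[CH2:9]1`

`C[N:7]=[N+:5]=[N-:1].COC[C:4](C(=O)OC)=[CH2:9]>>COC[C@:4]1(C(=O)OC)[N:1]=[N:5][N:7](C)[CH2:9]1`

The two reactions shown share their class: either one, taken from left to right as drawn, is a 1,3-dipolar cycloaddition of an azide to an alkene.

One change separates the two structures: the group on C4 is ethyl in the ethyl member and methoxymethyl in the methoxymethyl member, with an oxygen atom standing between its methylene and its methyl. On the left-hand side of each reaction stand two molecules. One is methyl azide, a chain of N7, N5 and N1 with the methyl on N7, a formal plus charge on N5 and a formal minus charge on N1. The other is an alkene: C9 is a methylene end double-bonded to C4, and C4 carries the ester group and the varied group. On the right-hand side stands one molecule, with a five-membered ring of C4, N1, N5, N7 and C9. For both members two bonds form: N7-C9 and N1-C4. C9-C4 drops to a single bond, and N7-N5 drops to a single bond. No pair of atoms loses its bond outright, and the formal charges are gone. The varied group stands directly on C4, an atom whose bonds change, on both sides: on an alkene carbon at the left, on a ring carbon at the right.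

A reaction energy is, for both members, the difference between the separate, relaxed molecules of the two sides, left-hand side subtracted from right-hand side; two reaction energies within 1.0 kcal/mol of each other are too close to call; otherwise the more negative one is named as the lower; the reaction energies compared are electronic ones, for the gas phase; the four numbers rest on the structures optimised at B3LYP-D3(BJ)/def2-SVP.

The ethyl member has a reaction energy of -20.3 kcal/mol at B3LYP/def2-SVP, the methoxymethyl member one of -21.4 kcal/mol; the two differ by 1.1 kcal/mol, with the methoxymethyl member the lower.

The reaction energies at B3LYP-D3(BJ)/def2-SVP are -27.1 kcal/mol (the ethyl member) and -28.0 kcal/mol (the methoxymethyl member); neither is named as the lower, since 0.9 kcal/mol is too close to call.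

On paper, the methoxymethyl member's reaction forwards and the ethyl member's backwards add up to an exchange, whose energy is the methoxymethyl member's reaction energy less the ethyl member's.

Putting B3LYP-D3(BJ)/def2-SVP in place of B3LYP/def2-SVP shifts the ethyl member's reaction energy by -6.8 kcal/mol and the methoxymethyl member's by -6.6 kcal/mol; that takes the difference from -1.1 kcal/mol to -0.9 kcal/mol: a change of 0.2 kcal/mol.

For this class the count runs over 490 pairs, which draw on 505 reactions: one reaction energy shifts by 7.2 kcal/mol and a pair's difference by 0.7 kcal/mol (median sizes); in eight pairs out of ten the difference changes by 1.2 kcal/mol at most; 353 pairs can be ranked at B3LYP/def2-SVP, and at B3LYP-D3(BJ)/def2-SVP the ranking is unchanged in 310, reversed in none and lost, as too close, in 43; that count includes this pair.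

If a further pair from the class is to be judged, take the difference as it stands at B3LYP/def2-SVP and use that value at B3LYP-D3(BJ)/def2-SVP: eight pairs out of ten stay within 1.2 kcal/mol; of the 353 ranked pairs the ranking survives in 310; single reaction energies are shifted at least twice as much, 7.2 kcal/mol against 0.7 kcal/mol in the median; the accuracy of either level is not what these counts test.

Held against that rule, this pair's difference changes by 0.2 kcal/mol, within the rule's 1.2 kcal/mol; the ranking that can be given at B3LYP/def2-SVP, with the methoxymethyl member lower, is too close to call at B3LYP-D3(BJ)/def2-SVP.

How often such an estimate holds was counted on some computed cases of the class; for further cases it may hold less often.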